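`C[C:8](Br)=[CH2:3].C[C:7](=[O:2])[O:10][OH:4]>>C[C@:8]1(Br)[CH2:3][O:4]1.C[C:7]([OH:2])=[O:10]` shows an alkene bearing a methyl group and a bromine on one carbon of its double bond, beside a peroxy acid. Of the bonds that form or break, has the oxygen-oxygen bond of the peroxy group come furthest at the transition state? An epoxide and a carboxylic acid are the products: C3-O4, C8-O4 and H4-O2 form, O4-H4 and O4-O10 break. In the names used from here on, partner A is `[CH2:3]=[C:8](C)Br`, which bears C3 and C8, and partner B is `C[C:7](=[O:2])[O:10][OH:4]`, which bears O2, O4, C7, H4 and O10. In the computed path, where the path begins and where it ends, the molecules lie side by side in one complex.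

Reactant end of the path, transition state, product end: in that order, the Wiberg orders (IAO basis, at B3LYP-D3(BJ)/def2-SVP) of the bonds that change: C3-O4 0.00, 0.43, 0.90; C8-O4 0.00, 0.22, 0.95; H4-O2 0.08, 0.16, 0.75; O4-H4 0.78, 0.70, 0.10; O4-O10 0.98, 0.48, 0.00; O10-C7 1.09, 1.33, 1.74; C3-C8 1.93, 1.46, 1.00; C7-O2 1.74, 1.58, 1.14. O4-O10 is the peroxide bond, joining the hydroxyl oxygen to the oxygen bound to the acyl carbon, and O4-H4 is the hydroxyl bond at the end of the peroxy group; among the bonds that form or break the one furthest along at the transition state is O4-O10, which breaks, at 51% of its change in bond order; the one least far along is O4-H4, which breaks, at 11%.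

Atom by atom, the IAO charge, at B3LYP-D3(BJ)/def2-SVP, in e at the reactant end of the path, the transition state, the product end: C3 -0.31, -0.18, -0.07; C8 -0.01, 0.03, 0.18; O4 -0.34, -0.38, -0.37; H4 0.35, 0.34, 0.34; O10 -0.15, -0.34, -0.48; C7 0.52, 0.52, 0.54; O2 -0.45, -0.51, -0.48. O10 is the peroxide oxygen attached to the acyl carbon C7, drawn as the carbonyl oxygen of the acid product; on the way to the transition state O10 has become more negative by 0.19 e: the largest such shift among the named atoms. C3 is the methylene end of the double bond, next to the carbon with bromine and methyl; the largest shift toward positive charge among the named atoms on the way to the transition state is C3's: 0.13 e. For the alkene and the peroxy acid each counted as one unit, partner A as a whole bears a net charge of +0.34 e at the transition state: it has given up that much negative charge to the other partner. Reactant end of the path, transition state, product end: in that order, the sum of the Wiberg orders of the changing bonds that end at one atom: O10 (O4-O10 and O10-C7): 2.07, 1.81, 1.74, the transition state's neither the lowest nor the highest of the three by as much as 0.10; C3 (C3-O4 and C3-C8): 1.93, 1.89, 1.90, all three within 0.10 of each other. For the delivery of O4 to the double bond, the calculation gives a barrier of 27.5 kcal/mol in electronic energy above the separated molecules at ωB97M-V/def2-TZVP//B3LYP-D3(BJ)/def2-SVP in the gas phase.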